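Where is the hydrogen at the transition state of this step: still on the alcohol oxygen, or already on the terminal oxygen it has to reach?

The step as drawn is `FC(F)(F)[C:3](C(F)(F)F)=[O+:4][O-:1].Fc1cc(F)cc(C[OH:8])c1>>Fc1cc(F)cc(C[O:8][C:3](C(F)(F)F)(C(F)(F)F)[O:4][OH:1])c1`. As drawn, from left to right, this step is an addition of the O-H bond of a single water or alcohol molecule across a carbonyl oxide, computed in the gas phase. Partner A is `[O-:1][O+:4]=[C:3](C(F)(F)F)C(F)(F)F`, which bears O1, C3 and O4, and partner B is `[OH:8]Cc1cc(F)cc(F)c1`, which bears H8 and O8.

Start with the drawing. C3 carries two trifluoromethyl groups and a double bond to O4. O4 has the formal plus charge, and O1, bonded to O4, has the formal minus charge. The alcohol oxygen O8 holds H8 and sits on a methylene group attached to a benzene ring with two fluorine atoms. In the product, C3 has four single bonds: to both trifluoromethyl groups, to O4 and to O8. O1 now holds the former H8. So two bonds form, C3-O8 and O1-H8, and one breaks, O8-H8, while C3-O4 drops to a single bond.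

Which partner gives electrons to which? The gap from the HOMO of partner B to the LUMO of partner A at B3LYP-D3(BJ)/def2-SVP, 3.0 eV, is smaller than the gap from the HOMO of partner A to the LUMO of partner B at B3LYP-D3(BJ)/def2-SVP, 7.3 eV. Charges are IAO charges and bond orders are Wiberg bond orders in the IAO basis, at B3LYP-D3(BJ)/def2-SVP. On the alcohol oxygen the calculation has -0.53 e on O8 at the reactant end of the path and -0.45 e on O8 at the transition state. On the terminal oxygen of partner A there is -0.40 e on O1 at the reactant end of the path and -0.45 e on O1 at the transition state.

Now the saddle point itself, and the opening question. The bonds in play measure 2.01 Å for C3-O8 and 1.61 Å for O1-H8 and 1.03 Å for O8-H8. For comparison, the two ends of the path have O8-H8 at 0.97 Å at the reactant end of the path and O1-H8 at 0.98 Å at the product end of the path. How far has each bond come? O1-H8 and O8-H8 are about equally far along at the transition state, and the three forming and breaking bonds have made 22% of their change in bond order on average at the transition state. How much of the double bond in partner A remains? The optimised structure has C3-O4 with a bond order of 1.42. The path has a single stage, and this is an early transition state.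

How high is the climb? What follows is free energy (harmonic, 1 atm) at ωB97M-V/def2-TZVP on geometries from B3LYP-D3(BJ)/def2-SVP in the gas phase, with each barrier counted from the complex of the two partners, wherever nothing else is named. The calculation gives a barrier of 5.2 kcal/mol in free energy (harmonic, 1 atm) above the complex of the two partners at ωB97M-V/def2-TZVP//B3LYP-D3(BJ)/def2-SVP in the gas phase.

What does it cost, in electronic energy, to bend each partner into shape? The electronic distortion energy of partner A at B3LYP-D3(BJ)/def2-SVP in the gas phase, 16.5 kcal/mol, is larger than that of partner B, 6.1 kcal/mol. Against that cost stands an electronic interaction energy of -31.3 kcal/mol between the two distorted partners at the transition state at B3LYP-D3(BJ)/def2-SVP in the gas phase.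

Where does the step end? The path closes with a reaction energy of -49.8 kcal/mol in free energy (harmonic, 1 atm) between the minima at the two ends of the path at ωB97M-V/def2-TZVP//B3LYP-D3(BJ)/def2-SVP in the gas phase.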